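`C/[N+:2]([CH2-:7])=[CH:4]/C#N.C[C:9](C#N)=[CH2:8]`

Both reactions start from the same molecule, `[CH2-:7]/[N+:2](C)=[CH:4]\C#N`, which carries a cyano group on C4, a methyl group on N2 and a bare methylene end at C7. Its partner is an alkene with a terminal methylene carbon, C8, joined to C9, and C9 bears a methyl group and one further group. That further group is a cyano group in `[CH2:8]=[C:9](C)C#N` and a formyl group in `[CH2:8]=[C:9](C)C=O`. The methyl group on C9 and the whole of the other molecule stay the same in the two reactions. Two bonds form, C4-C8 and C7-C9, and C8-C9 drops to a single bond, as does N2-C4. The one change therefore stands directly on an atom that gains a bond.

The forecaster reasoned that the filled orbital of the ylide would meet the empty orbital of the alkene. It argued that the barrier would depend on how strongly the group on C9 pulls electron density out of the alkene. A formyl group should be the stronger acceptor in conjugation with the double bond, and it should spread developing negative charge at C9 through its oxygen. The forecaster judged the cyano group a weaker acceptor in this role. It expected the exo, s-trans arrangement to keep the carbonyl conjugated with the alkene. The forecaster concluded that the formyl member should have the lower barrier, and it put a figure on the gap between the two.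

Barriers are counted from the separated molecules; unless something else is named they are given in electronic energy, in the gas phase, at ωB97M-V/def2-TZVP//B3LYP-D3(BJ)/def2-SVP. On the order of the two members, the blind forecast that the formyl member would have the lower barrier holds: the barrier in electronic energy above the separated molecules at ωB97M-V/def2-TZVP//B3LYP-D3(BJ)/def2-SVP in the gas phase for the cyano member, 2.5 kcal/mol, is higher than that for the formyl member, 0.6 kcal/mol. The blind forecast of 2.5 kcal/mol for the gap by which the formyl member would lie below the other, both barriers taken in electronic energy above the separated molecules at ωB97M-V/def2-TZVP//B3LYP-D3(BJ)/def2-SVP in the gas phase, came out 0.6 kcal/mol too large, which counts as a hit. Between the two partners themselves, the barrier in electronic energy above the separated molecules at ωB97M-V/def2-TZVP//B3LYP-D3(BJ)/def2-SVP in the gas phase of the cyano member lies 1.9 kcal/mol above that of the formyl member.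

The transition state has the exo shape in both members, and in that of the formyl member the carbonyl group is turned s-trans to the reacting C8-C9 double bond. The bond orders are of Wiberg's kind, in the IAO basis and the charges are IAO charges, at B3LYP-D3(BJ)/def2-SVP. The two forming bonds are the next thing to look at, beginning with the formyl partner: C4-C8 at the transition state of the formyl member, 2.31 Å, is shorter than C7-C9, 2.43 Å. With the cyano group on C9, C4-C8 at the transition state of the cyano member, 2.32 Å, is shorter than C7-C9, 2.44 Å. Taking the distances and the four carbon atoms in turn, the two members are about the same in the C4-C8 distance, the C7-C9 distance, the charge on C4, the charge on C7, the charge on C8 and the charge on C9, all at the transition state. As for the position on the path, the transition state is early in both members.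

At the end of the step, with the ring closed, the reaction energy in electronic energy between the separate, relaxed molecules of the two sides at ωB97M-V/def2-TZVP//B3LYP-D3(BJ)/def2-SVP in the gas phase for the cyano member, -61.4 kcal/mol, is lower than that for the formyl member, -59.9 kcal/mol. The barriers at the level of the optimised geometries remain to be set beside these: the barrier in electronic energy above the separated molecules at B3LYP-D3(BJ)/def2-SVP in the gas phase for the formyl member, -2.4 kcal/mol, is lower than that for the cyano member, -0.6 kcal/mol.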